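`c1cc(-c2ccoc2)[n:4][c:6]([N:9]=[N+:2]=[N-:8])c1>>c1cc(-c2ccoc2)[n:4]2[n:8][n:2][n:9][c:6]2c1`

`c1cc(-c2ccncc2)[n:4][c:6]([N:9]=[N+:2]=[N-:8])c1>>c1cc(-c2ccncc2)[n:4]2[n:8][n:2][n:9][c:6]2c1`

Each of the two reactions drawn here, read from left to right, is an azide-tetrazole ring closure.

What stays the same in both reactions is the core: a pyridine ring with an azide on one of the two carbons next to the ring nitrogen and a second ring on the other. The ring nitrogen is N4, and C6 is the ring carbon that carries the azide. The azide chain runs N9, N2, N8: N9 is bonded to C6, N2 is the central nitrogen with the formal plus charge, and N8 is the end nitrogen with the formal minus charge. The bond to make is N4-N8, and it is the one bond that forms in each reaction; none is drawn as breaking. C6-N9 gains double-bond character. The one group that changes is the second ring. The 3-furyl member carries a five-membered furan ring, joined through a ring carbon one atom away from its oxygen. The 4-pyridyl member carries a six-membered pyridine ring, joined through the carbon opposite its nitrogen. In both members this group sits on the ring carbon bonded to N4, next to an atom that gains a bond. Each product is neutral as drawn, with its group still in that place and a tetrazole fused to the original pyridine ring. The tetrazole ring has five atoms, four nitrogens and one carbon.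

Gaps of 1.0 kcal/mol or less are left uncalled; the geometries come from B3LYP-D3(BJ)/def2-SVP for both kinds of energy, the harmonic frequencies from the same level; every barrier below is computed at B3LYP-D3(BJ)/def2-SVP in the gas phase; either member's barrier starts from the reactant at its lowest located minimum; 298.15 K and 1 atm, ideal gas, are the conditions of the free energies. In electronic energy the barrier is 19.6 kcal/mol for the 3-furyl member and 21.1 kcal/mol for the 4-pyridyl member; between the two lies a gap of 1.5 kcal/mol, the 3-furyl member being the lower. In free energy, the 3-furyl member has a barrier of 20.1 kcal/mol and the 4-pyridyl member one of 21.9 kcal/mol; between the two lies a gap of 1.8 kcal/mol, the 3-furyl member being the lower. The 3-furyl member's barrier moves by +0.5 kcal/mol from electronic energy to free energy, the 4-pyridyl member's by +0.8 kcal/mol: the gap (the 4-pyridyl member's barrier less the 3-furyl member's) goes from +1.5 kcal/mol to +1.8 kcal/mol and so moves by 0.3 kcal/mol. Over 424 counted pairs, made of 368 reactions of this class, 0.3 kcal/mol is the median size of a barrier's move and 0.1 kcal/mol that of a gap's; eight of ten gaps move by 0.3 kcal/mol or less; the order that is called in electronic energy, in 82 pairs, stands in free energy in 79, is turned round in none and is too close to call in 3; this pair is among those counted. With a further pair of the class in view, the estimate of the gap in free energy is the gap in electronic energy, to within 0.3 kcal/mol in eight cases of ten; a barrier by itself moves by 0.3 kcal/mol in the median, at least twice as far as a gap (0.1 kcal/mol); these numbers are on the change of the kind of energy alone, not on how true the harmonic treatment is. This pair's gap moves by 0.3 kcal/mol, within the allowance of 0.3 kcal/mol; and the order stands: the lower barrier is the 3-furyl member's in electronic energy and in free energy.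

How often such an estimate holds was counted on some computed cases of the class; for further cases it may hold less often.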